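This case begins with a forecaster who could see the structures, the bonds that change, the level of theory and the medium, and who could see no number of the calculation. The step under discussion is `COc1cc[c:1](OC)[cH:7][c:5]1/C=N/NC(=O)c1n[nH]c2c1CCC2.[CH3:8]>>COC1=[C:5](/C=N/NC(=O)c2n[nH]c3c2CCC3)[C@@H:7]([CH3:8])[C:1](OC)C=C1`. The change drawn is an addition of a small carbon radical to a carbon of a six-membered aromatic ring. The labels single out three ring carbons of the substrate: C7 carries a hydrogen, C1 carries a methoxy group and C5 carries the side chain. C7 is bonded to both C1 and C5. In the product C7 has gained the methyl carbon C8, and C7-C8 is the one new bond as drawn.

The forecaster reasoned that the new carbon-carbon bond would more than repay the loss of the aromatic ring. It pictured an early transition state with the incoming methyl radical distant from C7 and only slightly pyramidal. The forecaster expected the unpaired electron of the adduct to spread over C1, C5 and the ring carbon para to C7. It reasoned that the methoxy oxygen on C1 would donate a lone pair into the radical centre. The forecaster argued that spin at C5 would reach into the conjugated side chain, and that this would bring the barrier below that of plain benzene. It judged that the small methyl radical would pay only a small penalty from the two substituents beside C7. The forecaster concluded with one figure for the barrier and one for C7-C8 in the transition state.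

Gas-phase electronic energy is meant, counted from the separate molecules. Energies and coordinates come from a neural network potential, OrbMol v2.

For the step as a whole, the calculation places the two sides at a -21.3 kcal/mol reaction energy, between the separated, relaxed molecules of the two sides. On the question of height, this step has a 5.9 kcal/mol barrier. The blind forecast of 7.5 kcal/mol for the barrier ended up 1.6 kcal/mol too high. The path began from one starting conformer.

The geometry comes next, beginning with the ring around the attacked carbon. The computed structures have C1-C7 measuring 1.38 Å at the path's start, beside C5-C7 at 1.40 Å at the path's start. The saddle point of the step shows C1-C7 at 1.41 Å at the transition state, beside a C5-C7 length of 1.41 Å in the transition structure. The third structure has a C1-C7 distance of 1.50 Å at the product end, beside C5-C7 at 1.50 Å at the product end. The new bond itself shows C7-C8 at 1.55 Å at the path's end, with C7-C8 at 2.24 Å in the transition structure. The forecast of 2.30 Å for C7-C8 lay 0.06 Å too long. The potential imitates ωB97M-V with def2-TZVPD. To match DFT on similar steps, the energy of the separated reactants was raised by four tenths of a kcal/mol.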